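`C/[CH:9]=[CH:10]\[C:13](N)=[C:11](\C)O>>C[C@H:9]1[CH:10]=[C:13](N)[C@:11]1(C)O` is the first reaction, `C[C:14](=[CH:6]N/[CH:1]=[CH:8]\O)[CH3:4]>>C[C:14]([CH:6]1N[CH:1]1[CH2:8]O)=[CH2:4]` the second. How far does the gap between the barrier of the cyclobutene closure of the amino dienol and the barrier of the hydrogen transfer that closes an aziridine in the dialkenyl amine move on the way from electronic energy to free energy?

The first reaction starts from `C/[CH:9]=[CH:10]\[C:13](N)=[C:11](\C)O`, an open chain in which four carbon atoms, C9, C10, C13 and C11, carry two double bonds with a single bond between them. C9 bears a methyl group and one hydrogen, C10 one hydrogen, C13 a primary amino group, and C11 a methyl group and a hydroxyl group. C11, doubly bonded and hydroxylated, is an enol carbon; C13, with its amino group, is an enamine carbon. One bond forms: C11-C9 closes between the two ends of the chain. No bond breaks. C11-C13 drops to a single bond, C13-C10 rises to a double bond, and C10-C9 drops to a single bond. The product `C[C@H:9]1[CH:10]=[C:13](N)[C@:11]1(C)O` is a cyclobutene whose ring holds C9, C10, C13 and C11. The one remaining double bond lies between C10 and C13, the amino group still stands on it, and the hydroxyl group now stands on a saturated ring carbon. C9 and C11 are drawn as stereocentres in the product. At the saddle point the reacting atoms form a ring of four.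

The second reaction starts from `C[C:14](=[CH:6]N/[CH:1]=[CH:8]\O)[CH3:4]`, a secondary amine whose nitrogen atom joins two alkenyl arms. In one arm C6, bonded to nitrogen, is doubly bonded to C14, and C14 bears two methyl groups; one of them is C4, which holds H4. In the other arm C1, bonded to nitrogen, is doubly bonded to C8, and C8 bears a hydroxyl group, again an enol carbon. Two bonds form: C6-C1 closes a ring across the nitrogen atom, and C8-H4 is the new bond to hydrogen. One bond breaks: C4-H4 is lost. C4-C14 rises to a double bond, C14-C6 drops to a single bond, and C8-C1 drops to a single bond. The product `C[C:14]([CH:6]1N[CH:1]1[CH2:8]O)=[CH2:4]` is an aziridine, a ring of three atoms made of C6, the nitrogen atom and C1. C6 bears an isopropenyl group, in which C4 has become a methylene end, and C1 bears a hydroxymethyl group, in which C8 holds the former H4 beside the hydroxyl group. At the saddle point the reacting atoms H4, C4, C14, C6, C1 and C8 form a ring of six; the nitrogen atom is not among them.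

Counted off the drawings, each starting molecule holds six carbon atoms, one nitrogen, one oxygen and eleven hydrogens. Each has two carbon-carbon double bonds at the start and one at the end, each closes one ring through a new carbon-carbon bond, and each turns an enol carbon into a saturated carbon that keeps its hydroxyl group. The rings differ: four carbon atoms in the cyclobutene, two carbon atoms and the nitrogen atom in the aziridine. The nitrogen differs too: a primary amino group outside the ring in the one case, a secondary amine that ends up as a ring member in the other. The double bonds are conjugated directly in the dienol and are separated by nitrogen in the amine. All hydrogen atoms of the dienol stay on the atoms that held them, whereas one hydrogen of the amine changes its carbon atom. Read off the lists of changing bonds, in the second reaction a hydrogen is among the atoms whose bonds form or break, in the first reaction none is; both start from one molecule and end as one.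

Each barrier is counted from the minimum at the reactant end of the path; all stand at ωB97M-V/def2-TZVP on geometries from B3LYP-D3(BJ)/def2-SVP in the gas phase. Temperature 298.15 K; zero-point and thermal terms from a frequency calculation at B3LYP-D3(BJ)/def2-SVP. From electronic energy to free energy, the first reaction's barrier in kcal/mol reads 50.5 (electronic energy), 48.8 (zero-point energy added), 48.5 (enthalpy), 49.4 (free energy, harmonic, 1 atm), 49.3 (free energy, low modes after Grimme, 1 M). From electronic energy to free energy, the second reaction's barrier in kcal/mol reads 55.3 (electronic energy), 52.9 (zero-point energy added), 51.7 (enthalpy), 55.1 (free energy, harmonic, 1 atm), 54.4 (free energy, low modes after Grimme, 1 M). A move of the standard state from 1 atm to 1 M changes neither free-energy barrier: one species goes in and one saddle point comes out in each reaction. The low modes' treatment after Grimme moves the first reaction's barrier by -0.1 and the second's by -0.7 kcal/mol in the last step, apart from the standard state.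

For the closure of the cyclobutene ring a class of related reactions stands for comparison: among the 2,894 reactions from one molecule with no hydrogen among the atoms whose bonds form or break, whose changing bonds close a ring of four, the zero-point step has a median of -1.9 and its first and last tenth at -3.3 and -0.8 kcal/mol: the first reaction's, -1.7 kcal/mol, lies between these two tenths. The migration of H4 from C4 to C8 belongs to another class: among the 830 reactions from one molecule, where a hydrogen goes from carbon to carbon, the zero-point step has a median of -3.7 and its first and last tenth at -5.2 and -2.7 kcal/mol: the second reaction's, -2.4 kcal/mol, lies above the last. With both ring closures set side by side, zero-point energy shifts the second reaction's barrier by -2.4 and the first reaction's by -1.7 kcal/mol; 0.7 kcal/mol lies between the two steps, and the lower one is the second reaction's. Counting the bonds to hydrogen off each starting drawing gives eleven; the first reaction has eleven modes above 2,500 cm-1 in the reactant and eleven at the saddle point; the second has eleven and ten; in both the first count equals the number of bonds to hydrogen atoms. Among the bonds to hydrogen of the two drawings, of the two zero-point steps the modes above 2,500 cm-1 give -0.2 in the first reaction and -4.3 kcal/mol in the second, 4.1 kcal/mol apart, the lower in the second reaction; all other modes together give -1.5 in the first and +1.9 kcal/mol in the second. Pairs built like the present one, a ring closure of carbon atoms alone against a hydrogen transfer, have been counted too: as in 79 of 100 pairs of this kind, the reaction with a hydrogen among the atoms whose bonds form or break has the lower zero-point step. The modes above 2,500 cm-1 are the stretches of the bonds to hydrogen; in the second reaction the hydrogen whose bond breaks has no such stretch at the saddle point, and that stretch's zero-point energy comes off the barrier. For the cyclobutene closure and the hydrogen transfer with closure of the aziridine, counted as the first reaction's barrier less the second's, the gap is -4.8 kcal/mol in electronic energy and -5.1 kcal/mol in free energy (low modes after Grimme, 1 M): it has moved by no more than 1.0 kcal/mol.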